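Two new bonds have to be made in `CC(C)[N:7]=[N+:4]=[N-:1].C[C:6](C)=[CH:9][N+](=O)[O-]>>CC(C)[N:7]1[N:4]=[N:1][C@H:9]([N+](=O)[O-])[C:6]1(C)C`: N7-C6 and N1-C9. No bond is drawn as breaking outright, and C6-C9 and N4-N7 each drop to a single bond. N7 is the nitrogen that bears the isopropyl group in `CC(C)[N:7]=[N+:4]=[N-:1]`, and N1 is the terminal nitrogen of the azide chain. In `C[C:6](C)=[CH:9][N+](=O)[O-]`, C6 carries two methyl groups, and C9 carries the nitro group and one hydrogen. The product `CC(C)[N:7]1[N:4]=[N:1][C@H:9]([N+](=O)[O-])[C:6]1(C)C` carries a five-membered ring. N4 stands in that ring between N7 and N1. The step drawn here, read from left to right, is a 1,3-dipolar cycloaddition of an azide to an alkene.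

What, then, is the barrier of this step? The saddle point is one structure, yet its energy can be quoted against different zeros and with different methods. From which starting point is it counted, what does each method give for the same geometries, and what does a change of medium do to the number?

The first number needs its convention. Unless something else is named, an energy here is an electronic energy at ωB97M-V/def2-TZVP on geometries from B3LYP-D3(BJ)/def2-SVP in the gas phase and a barrier is counted from the separated molecules. On that footing the calculation finds a barrier that comes to 17.8 kcal/mol above the separated molecules, in electronic energy at ωB97M-V/def2-TZVP//B3LYP-D3(BJ)/def2-SVP in the gas phase.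

The separated molecules are one possible zero. The two partners also form a complex, a minimum at the reactant end of the path. The same saddle point carries a barrier that comes to 23.4 kcal/mol above the complex of the two partners, in electronic energy at ωB97M-V/def2-TZVP//B3LYP-D3(BJ)/def2-SVP in the gas phase. How far apart do the two zeros lie with the method of the geometries? Counted from the complex of the two partners the barrier in electronic energy at B3LYP-D3(BJ)/def2-SVP in the gas phase is 8.0 kcal/mol higher than counted from the separated molecules. The depth of the complex is no sharp number here: in a double-zeta basis close partners borrow each other's basis functions, and that lowers both the complex and the transition state by a few kcal/mol against the separated molecules.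

Now the method behind the number. Keeping the structures of the saddle point and of the minima on both sides as B3LYP-D3(BJ)/def2-SVP gave them, the barrier in electronic energy above the separated molecules in the gas phase is 12.4 kcal/mol at B3LYP-D3(BJ)/def2-SVP, 17.3 kcal/mol at B3LYP-D3(BJ)/def2-TZVP, 16.5 kcal/mol at M06-2X/6-311+G(d,p), 15.3 kcal/mol at M06-2X/6-31G(d) and 17.8 kcal/mol at ωB97M-V/def2-TZVP. Staying with the same functional, from B3LYP-D3(BJ)/def2-SVP to B3LYP-D3(BJ)/def2-TZVP//B3LYP-D3(BJ)/def2-SVP the barrier, counted from the separated molecules, rises by 4.9 kcal/mol; both barriers are in electronic energy in the gas phase. A change of functional brings a shift of its own: from B3LYP-D3(BJ)/def2-SVP to M06-2X/6-311+G(d,p)//B3LYP-D3(BJ)/def2-SVP the barrier, counted from the separated molecules, rises by 4.1 kcal/mol; both barriers are in electronic energy in the gas phase. For the remaining pairing, from B3LYP-D3(BJ)/def2-SVP to M06-2X/6-31G(d)//B3LYP-D3(BJ)/def2-SVP the barrier, counted from the separated molecules, rises by 2.9 kcal/mol; both barriers are in electronic energy in the gas phase.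

The medium comes last, in two continuum models for each of two solvents. At B3LYP-D3(BJ)/def2-SVP, in electronic energy, a conductor-like polarizable continuum model of acetonitrile in place of the gas phase raises the barrier, counted from the separated molecules, by 1.5 kcal/mol. With the other model of that solvent, at B3LYP-D3(BJ)/def2-SVP, in electronic energy, the SMD (solvation model based on density) continuum model of acetonitrile in place of the gas phase moves the barrier, counted from the separated molecules, by 0.6 kcal/mol: the two values count as about the same. For the second solvent, at B3LYP-D3(BJ)/def2-SVP, in electronic energy, a conductor-like polarizable continuum model of toluene in place of the gas phase moves the barrier, counted from the separated molecules, by 0.9 kcal/mol: the two values count as about the same. With its other model, at B3LYP-D3(BJ)/def2-SVP, in electronic energy, the SMD (solvation model based on density) continuum model of toluene in place of the gas phase moves the barrier, counted from the separated molecules, by 0.3 kcal/mol: the two values count as about the same.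

Where does the step lead? The step shows a reaction energy of -23.1 kcal/mol between the minima at the two ends of the path, in electronic energy at ωB97M-V/def2-TZVP//B3LYP-D3(BJ)/def2-SVP in the gas phase. It also has a reaction energy of -17.0 kcal/mol between the minima at the two ends of the path, in electronic energy at B3LYP-D3(BJ)/def2-SVP in the gas phase.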